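`[H]/N=[C:5](/C)[N@H+:4](O)[O-:8]`

Two bonds carry this rearrangement: C5-O8 forms and N4-C5 breaks. In the reactant `[H]/N=[C:5](/C)[N@H+:4](O)[O-:8]` the imine carbon C5 bears a methyl group and is joined to the positively charged nitrogen N4. N4 holds a hydrogen, a hydroxyl group and the negatively charged oxygen O8. In the product `[H]/N=[C:5](/C)[O:8][NH:4]O` the carbon C5 is attached to O8, and O8 stands between C5 and N4, which keeps its hydrogen and its hydroxyl group and is now neutral. The formal charges on N4 and O8 are gone. The imine group and the methyl group are drawn the same on both sides. The whole event reads `[H]/N=[C:5](/C)[N@H+:4](O)[O-:8]>>[H]/N=[C:5](/C)[O:8][NH:4]O`.

The carbon C5 thus moves from one atom to its direct neighbour. N4, C5 and O8 are the only reacting atoms, so the transition state contains a ring of three atoms. The drawn structures leave several things open. How high is the barrier for such a shift? Where on the path does the transition state lie? Do the two bonds change together or one after the other? How does the molecule look in the middle of the stretch, and how at its end?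

A convention is needed for what follows: by bond order is meant the Wiberg bond order in the IAO basis, by charge the IAO charge. The sequence of the two bonds comes from following their bond orders from the reactant end to the product end. As for that sequence, along the path C5-O8 changes before N4-C5. The position of the saddle point is located on the same scale, and the calculation finds that the transition state lies at 22% of the stretch of the path in which the bonds change.

The energies need their own convention as well: barriers are counted from the minimum at the reactant end of the path; unless something else is named they are given in electronic energy, in the gas phase, at B3LYP-D3(BJ)/def2-SVP. For the climb to the three-membered ring the calculation gives a barrier of 30.1 kcal/mol in electronic energy above the minimum at the reactant end of the path at B3LYP-D3(BJ)/def2-SVP in the gas phase. On the same geometries the calculation gives a barrier of 27.9 kcal/mol in electronic energy above the minimum at the reactant end of the path at ωB97M-V/def2-TZVP//B3LYP-D3(BJ)/def2-SVP in the gas phase.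

Beyond the saddle point, the thing to look at is the carbon C5 between its two partners, with the oxygen on one side and the nitrogen on the other. The lengths and bond orders of both contacts tell to which of them it belongs at the midpoint. According to the calculation, at 50% of the stretch of the path in which the bonds change the electronic energy at B3LYP-D3(BJ)/def2-SVP in the gas phase is 18.7 kcal/mol above the minimum at the reactant end of the path, with C5-O8 at 1.51 Å (bond order 0.79), N4-C5 at 1.74 Å (0.34).

What remains is the end of the stretch. There the question is what is left of the old attachment to nitrogen, what the new attachment to oxygen has become, and where the energy stands relative to the starting minimum. The calculation finds that at 99% of that stretch the energy is -7.6 kcal/mol, with C5-O8 at 1.40 Å (bond order 0.94), N4-C5 at 2.14 Å (0.03).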